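The reaction as drawn is `C[C:1](=O)[O:2]/[C:8](C)=[N:7]/C1CC1>>C[C:1](=O)[N:7](C1CC1)[C:8](C)=[O:2]`. The step drawn here, read from left to right, is a Mumm rearrangement.

Four labelled atoms carry the change, and in the reactant they form one open chain: C1, O2, C8, N7. C1 is the carbonyl carbon of an acetyl group: it bears a methyl group and a doubly bonded oxygen atom that has no label, and it is singly bonded to O2. O2 is a bridging oxygen with two single bonds, one to C1 and one to C8. C8 bears a methyl group of its own and is doubly bonded to N7. N7 carries the cyclopropyl group through a single bond to a ring carbon and has no other substituent. The cyclopropyl group is a three-membered ring of carbon atoms, drawn intact on each side of the arrow, and none of its bonds stands among those that change. The two methyl groups and the unlabelled carbonyl oxygen keep their bonds as drawn. One molecule enters the step and one leaves it, and the two are isomers.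

The reactant holds no bond between N7 and C1: O2 and C8 separate these two atoms in the chain. In the step, the N7-C1 bond forms and the O2-C1 bond breaks, so the acetyl group passes from O2 to N7. The C8-O2 bond rises to a double bond and the C8-N7 bond drops to a single bond. The product is an imide: N7 now bears two acetyl groups and the cyclopropyl group, and O2 is the carbonyl oxygen on C8.

Electronic energies in the gas phase, barriers from the reactant at its lowest located minimum; both levels on geometries from B3LYP-D3(BJ)/def2-SVP. This step's barrier is 20.2 kcal/mol at B3LYP-D3(BJ)/def2-SVP and 21.8 kcal/mol at ωB97M-V/def2-TZVP: it moves by +1.6 kcal/mol. Of its class 110 steps are computed alike: for them that move has a median of +1.9 kcal/mol, and eight of ten lie between +0.8 kcal/mol and +2.7 kcal/mol: this step lies inside that span. In eight of ten or more of these steps the class's median, added to the barrier at B3LYP-D3(BJ)/def2-SVP, gave the barrier at ωB97M-V/def2-TZVP to within 1.1 kcal/mol: on a next step of the class computed alike allow for that much. This step's own sum, 22.1 kcal/mol, misses its barrier at ωB97M-V/def2-TZVP by 0.3 kcal/mol: within the allowance; taken as it is, the barrier at B3LYP-D3(BJ)/def2-SVP misses that at ωB97M-V/def2-TZVP by 1.6 kcal/mol; this step is one of the 110 steps counted.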